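The step is drawn as `FC(F)/[CH:5]=[CH:8]/[CH2:1][SiH3:6]>>FC(F)[C@@H:5]([CH:8]=[CH2:1])[SiH3:6]`. On the left, C1 is a methylene end that bears the silyl group, C5 bears the difluoromethyl group, and C8 stands between them, double-bonded to C5. On the right, C5 holds both the silyl group and the difluoromethyl group, and it is also bonded to C8, the inner carbon of a vinyl group.

As drawn, from left to right, this step is a 1,3-silyl shift of an allylsilane.

Which bonds have to change? Si6-C5 forms and Si6-C1 breaks. C1-C8 rises to a double bond and C8-C5 drops to a single bond. Silicon changes partners between the two ends of a three-carbon chain, and the fluorines stand on the carbon next to C5, the atom that receives it.

How far is silicon from each end at the transition state? Si6-C5 at the transition state, 2.33 Å, and Si6-C1, 2.33 Å, are about the same. For scale, the path starts from an Si6-C1 distance of 1.90 Å at the reactant end of the path and ends with an Si6-C5 distance of 1.92 Å at the product end of the path.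

Do matching distances stand for matching progress in the two bonds? Charges are IAO charges and bond orders are Wiberg bond orders in the IAO basis, at B3LYP-D3(BJ)/def2-SVP. The transition state shows a bond order of 0.25 for Si6-C5 at the transition state and a bond order of 0.27 for Si6-C1. Measured against the two ends of the path, Si6-C5 has made 27% of its change in bond order, while Si6-C1 has made 73% of its change in bond order. At the transition state, Si6-C1 is further along than Si6-C5.

What happens meanwhile in the chain that links the two ends? There the transition state has a bond order of 1.33 for C1-C8 at the transition state and a bond order of 1.25 for C8-C5.

Where does this point lie between reactant and product? On average the two forming and breaking bonds stand at 50% of their change in bond order, with a synchronicity of 0.54 at the transition state. This is a central transition state, and the path runs in one stage.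

Which way does charge move at the two atoms that join? The reactant has Si6 with a charge of 0.64 e at the reactant end of the path and C5 with a charge of -0.20 e. The transition state has Si6 with a charge of 0.75 e at the transition state and C5 with a charge of -0.34 e.

How high is the climb to this point? Barriers are counted from the minimum at the reactant end of the path; unless something else is named they are given in electronic energy, in the gas phase, at ωB97M-V/def2-TZVP//B3LYP-D3(BJ)/def2-SVP. The calculation gives a barrier in electronic energy above the minimum at the reactant end of the path at ωB97M-V/def2-TZVP//B3LYP-D3(BJ)/def2-SVP in the gas phase that comes to 47.3 kcal/mol.

And where does the step end? It closes with a 1.2 kcal/mol reaction energy in electronic energy between the minima at the two ends of the path at ωB97M-V/def2-TZVP//B3LYP-D3(BJ)/def2-SVP in the gas phase.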